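Faced with `C1C[C@@H](NC(c2c(OC)cc(N)c(c2)Cl)=O)C[C@@H]2[N:8]1CCCC2.[CH3:9][Br:4]>>COc1cc(N)c(Cl)cc1C(=O)N[C@@H]1CC[N@@+:8]2([CH3:9])CCCC[C@@H]2C1.[Br-:4]`, the forecaster reasoned that the lone pair on N8 would attack C9 from the back while bromide left. What happens here is a substitution of halide by a tertiary amine. In the substrate N8 carries three carbons and no hydrogen, and in the bromomethane C9 carries the bromine. N8-C9 forms and C9-Br4 breaks, and in the product bromide stands apart as an anion.

How high should the barrier be? The forecaster reasoned that two neutral molecules would become an ion pair with nothing to stabilise the charges, and that this would raise the barrier. It judged that a methyl carbon should be an open target and that bromide should be a good leaving group. N8 should be a strong nucleophile, though the fused rings around it should get in its way somewhat. The forecaster concluded that a simple amine with this halide would give the scale, and that the large polarisable substrate would bring the barrier slightly below it.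

What distances should the transition state have? The forecaster expected C9-Br4 to stretch well beyond its normal length. It reasoned that N8-C9 would have to be fairly short before the charges could begin to stabilise each other.

Energies and structures were obtained with OrbMol v2 (a neural network potential). As for the energies, the scale is gas-phase electronic energy, from the isolated molecules, where nothing else is named.

How high is the climb for this pair of molecules? The computation returns a 21.2 kcal/mol barrier. The blind guess of 14.0 kcal/mol for the barrier was 7.2 kcal/mol too low. The barrier comes from a single starting conformer.

What angle do the reacting atoms make? The optimised structure has N8-C9-Br4 at 175° at the saddle.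

Bond orders (Wiberg) and charges stem from GFN2-xTB. The two changing bonds appear with an N8-C9 bond order of 0.35 in the transition state and a C9-Br4 bond order of 0.59.

What of the distances themselves? The bromomethane has C9-Br4 of length 1.94 Å at the reactant end of the path. Next comes C9-Br4 at 2.44 Å at the saddle point. The guess of 2.50 Å for C9-Br4 was 0.06 Å too long.

The new bond remains. For it, the optimised structures have an N8-C9 separation of 1.50 Å at the path's end and N8-C9 at 2.02 Å in the transition structure. The guess of 2.02 Å for N8-C9 was right to the printed digit. The potential stands in for ωB97M-V with def2-TZVPD.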